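`CC(C)O/[CH:7]=[CH:1]\[CH2:2][O:8][C:5]#[N:4]>>CC(C)O[C@@H:7]([CH:1]=[CH2:2])[N:4]=[C:5]=[O:8]`

`CC(=O)c1ccc(/[CH:7]=[CH:1]\[CH2:2][O:8][C:5]#[N:4])cc1>>CC(=O)c1ccc([C@H:7]([CH:1]=[CH2:2])[N:4]=[C:5]=[O:8])cc1`

Read from left to right, both reactions drawn here are of one class: each is a [3,3]-sigmatropic rearrangement of an allylic cyanate or thiocyanate to an isocyanate or isothiocyanate.

The isopropoxy member and the 4-acetylphenyl member share one working chain of six atoms. C7 is double-bonded to C1, C1 is bonded to the methylene carbon C2, C2 is bonded to the oxygen O8, and O8 carries the cyano group, in which C5 is triple-bonded to N4. Each starting material is an allylic cyanate.

The bond changes are the same in both reactions. N4-C7 forms and O8-C2 breaks, and the reacting atoms form a ring of six atoms. In the same step, C1-C7 drops to a single bond, C2-C1 rises to a double bond, C5-O8 rises to a double bond, and N4-C5 drops to a double bond.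

The one group that differs stands on C7, an atom that gains a bond. In the isopropoxy member, the oxygen of the isopropoxy group is bonded straight to C7. In the 4-acetylphenyl member, a benzene ring is bonded to C7 through one ring carbon, and an acetyl group sits on the ring carbon opposite, further off from the reacting atoms.

Each product is an isocyanate. C7 now carries N4, its hydrogen, the varied group and a vinyl group made of C1 and C2, while N4, C5 and O8 make up the isocyanate group.

No lower barrier is named where the two lie within 1.0 kcal/mol; the kind of energy and the level stay the same throughout: electronic energy, at B3LYP-D3(BJ)/def2-SVP; each structure is the one optimised in the gas phase, and the solvent model is laid on it by a single point; the two barriers have one kind of zero: the reactant at its lowest located minimum.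

In the gas phase one finds a barrier of 9.3 kcal/mol for the isopropoxy member and of 14.9 kcal/mol for the 4-acetylphenyl member, a gap of 5.6 kcal/mol with the isopropoxy member as the lower.

In a conductor-like polarizable continuum model of toluene, the isopropoxy member has a barrier of 7.5 kcal/mol and the 4-acetylphenyl member one of 14.1 kcal/mol, a gap of 6.6 kcal/mol with the isopropoxy member as the lower.

Set against the gas phase, the conductor-like model of toluene moves the isopropoxy member's barrier by -1.8 kcal/mol and the 4-acetylphenyl member's by -0.8 kcal/mol; the 4-acetylphenyl member's barrier less the isopropoxy member's makes a gap of +5.6 kcal/mol before the change and of +6.6 kcal/mol after, a move of 1.0 kcal/mol.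

Over 206 counted pairs, made of 148 reactions of this class, a barrier's move has a median size of 0.6 kcal/mol, a gap's move one of 0.4 kcal/mol, and eight of ten gaps move by no more than 1.1 kcal/mol; the order that is called in the gas phase, in 141 pairs, stands in the conductor-like model of toluene in 137, is turned round in none and is too close to call in 4; the count holds this pair too.

Should a further pair of this class come up, the gap in the conductor-like model of toluene is usually found within 1.1 kcal/mol of the gap in the gas phase; a single barrier moves further, though by less than twice as much: 0.6 kcal/mol in the median against 0.4 kcal/mol; what is counted is how the change of medium carries through a pair, not the error of the continuum model.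

Worked on this pair: a move of 1.0 kcal/mol, within the 1.1 kcal/mol that eight of ten keep; the order of the two holds, with the isopropoxy member the lower in the gas phase as in the conductor-like model of toluene.

How often such an estimate holds was counted on some computed cases of the class; for further cases it may hold less often.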